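Reading `C[C:3]1=[C:8](c2cccc([N+](=O)[O-])c2)[CH2:9]C[CH2:4]1>>C[C:3]1=[CH:4]C[CH:9]=[C:8]1c1cccc([N+](=O)[O-])c1.[H][H]`, I see three bonds to account for: H9-H4 has to form, while H9-C9 and C4-H4 have to break. As drawn, from left to right, this step is a loss of dihydrogen from a five-membered ring (a 1,4-elimination across the ring). The drawing asks for a reshuffle in the ring as well: C8-C3 drops to a single bond, C9-C8 rises to a double bond and C3-C4 rises to a double bond. C3 carries a methyl group, and C8 carries a phenyl ring with a nitro group at the meta position. The two departing hydrogens sit on C4 and C9, the ring carbons next to C3 and C8, with one ring methylene between them.

So there are some practical questions. Do the two carbon-hydrogen bonds go in step, or does one let go ahead of the other? Where does the saddle point lie between the two ends? What does the step cost, and where does it finish?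

The saddle point shows lengths of 0.99 Å for H9-H4 and 1.57 Å for H9-C9 and 1.59 Å for C4-H4 at the transition state. The reactant has H9-C9 at 1.11 Å at the reactant end of the path and C4-H4 at 1.11 Å. The finished dihydrogen comes in with H9-H4 at 0.76 Å at the product end of the path. To put figures on progress, by bond order is meant the Wiberg bond order in the IAO basis, by charge the IAO charge, at B3LYP-D3(BJ)/def2-SVP. On timing, along the path C4-H4 and H9-C9 change together, and C4-H4 and H9-C9 are about equally far along at the transition state. In the ring, the saddle point has a bond order of 1.34 for C9-C8 at the transition state, a bond order of 1.38 for C3-C4 and a bond order of 1.39 for C8-C3. On average the three forming and breaking bonds stand at 55% of their change in bond order, and the transition state is central. The path has a single stage.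

Now the cost. What follows is electronic energy at ωB97M-V/def2-TZVP on geometries from B3LYP-D3(BJ)/def2-SVP in the gas phase, with each barrier counted from the reactant at its lowest located minimum, wherever nothing else is named. Getting over the saddle point takes a 64.7 kcal/mol barrier at ωB97M-V/def2-TZVP//B3LYP-D3(BJ)/def2-SVP in the gas phase, in electronic energy, above the reactant at its lowest located minimum. Does a polar solvent change that picture? In the calculation, going from the gas phase to the SMD (solvation model based on density) continuum model of acetonitrile at B3LYP-D3(BJ)/def2-SVP, in electronic energy, moves the barrier, counted from the reactant at its lowest located minimum, by 0.2 kcal/mol: the two values count as about the same. The step closes with a 33.4 kcal/mol reaction energy at ωB97M-V/def2-TZVP//B3LYP-D3(BJ)/def2-SVP in the gas phase, in electronic energy, between the separate, relaxed molecules of the two sides.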